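What did the forecaster have to go on, and what was kept from it? It had the two drawn structures, `[H]/N=C/[N+:9](N)([O-:2])[C:8](N)=O` and `[H]/N=C/N(N)OC(N)=O`, the list of bonds that change, and the level and medium of the calculation. It had no energy, no length and no bond order.

The drawing itself says this. N9 carries a formal positive charge and four neighbours: the imine carbon, an amino group, the oxide oxygen O2 with its formal negative charge, and the carbamoyl carbon C8. In the product N9 is neutral and O2 sits between N9 and C8. C8-O2 forms and N9-C8 breaks, while the link between N9 and O2 is drawn on both sides of the arrow. The reacting atoms N9, O2 and C8 therefore make a ring of three atoms at the transition state.

How high a barrier would one put on that? The forecaster reasoned that the oxide oxygen should act as an internal nucleophile toward a carbonyl carbon made electrophilic by the cationic nitrogen next to it. It expected the step to release energy, since charge should be neutralized and a weak bond should be traded for the carbon-oxygen bond of a carbamate. With the nucleophile already next to its target, the forecaster thought that the barrier should be moderate. It reasoned that the tight ring and the bending of the carbonyl carbon out of its plane should still cost something. On geometry, the forecaster argued that the small ring would force both partial bonds to be short. From that balance of a partly made and a partly broken bond it guessed a central transition state.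

What has to be known first is whether the stationary point is a saddle point of this motion at all. The calculation gives a single imaginary frequency of 497i cm-1, and within that mode C8-O2 makes up 78% of the stretching of the two forming and breaking bonds in the imaginary mode.

Next, how close has O2 come to C8? The calculation places C8-O2 at 1.75 Å at the transition state, against C8-O2 at 1.40 Å at the product end of the path. On this distance, the blind forecast of 1.95 Å for C8-O2 at the transition state was 0.20 Å too long.

And how much has the old bond given way? The calculation has N9-C8 at 1.54 Å at the reactant end of the path and N9-C8 at 1.62 Å at the transition state. On this distance, the forecast of 1.70 Å for N9-C8 was 0.08 Å too long, which counts as a hit.

Then the height of the climb, which needs a convention before any value means something: unless something else is named, an energy here is an electronic energy at ωB97M-V/def2-TZVP on geometries from B3LYP-D3(BJ)/def2-SVP in the gas phase, and a barrier is counted from the minimum at the reactant end of the path. The calculation gives a -26.1 kcal/mol reaction energy in electronic energy between the minima at the two ends of the path at ωB97M-V/def2-TZVP//B3LYP-D3(BJ)/def2-SVP in the gas phase. For the climb itself it gives a barrier in electronic energy above the minimum at the reactant end of the path at ωB97M-V/def2-TZVP//B3LYP-D3(BJ)/def2-SVP in the gas phase that comes to 15.8 kcal/mol. On the barrier, the blind forecast of 22.0 kcal/mol for the barrier in electronic energy above the minimum at the reactant end of the path at ωB97M-V/def2-TZVP//B3LYP-D3(BJ)/def2-SVP in the gas phase was 6.2 kcal/mol too high.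

Lengths alone leave open where on the way from reactant to product the saddle point lies. That question needs bond orders, and a word on what they mean: bond orders are Wiberg bond orders in the IAO basis and charges are IAO charges, at B3LYP-D3(BJ)/def2-SVP. The calculation finds a C8-O2 bond order of 0.41 at the transition state and an N9-C8 bond order of 0.58. Set against the product values, C8-O2 has covered 39% of the way to its product bond order, and N9-C8 has covered 27% of the way to its product bond order. As an average, the two forming and breaking bonds have made 33% of their change in bond order on average. Does the charge picture of the drawing persist? The calculation puts -0.63 e on O2 at the reactant end of the path and -0.50 e on O2 at the transition state. As for the course of the change, along the path the bonds change in one stage. On the position of the saddle point, the blind forecast that the transition state would be central does not hold: the saddle point is early.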